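`c1ccc([N+:3](=[CH2:9])[O-:2])cc1.C[C:4]#[C:8]c1ncco1`

Start with the ring of five reacting atoms at the saddle point: C9, N3, O2, C8 and C4. Where do those atoms come from? Here is the step as drawn: `c1ccc([N+:3](=[CH2:9])[O-:2])cc1.C[C:4]#[C:8]c1ncco1>>C[C:4]1=[C:8](c2ncco2)[O:2][N:3](c2ccccc2)[CH2:9]1`. The step drawn here, read from left to right, is a 1,3-dipolar cycloaddition of a nitrone to an alkyne. On the left you see the nitrone, with its methylene end C9 double-bonded to N3 and with O2 on that same nitrogen. N3 carries the positive charge, O2 the negative one, and a phenyl ring stands on N3. The alkyne holds C4, which bears a methyl group, and C8, which bears a five-membered ring with one nitrogen and one oxygen.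

Which bonds change? Two bonds form: the new bond C9-C4 and the new bond O2-C8. C9-N3 drops to a single bond. C4-C8 is a triple bond on the left and a double bond on the right.

The saddle point and the minima on both sides were optimised at B3LYP-D3(BJ)/def2-SVP, the geometry's own level. Every other level you will meet here is a single point on those structures. So two questions are open. How high is the barrier at each level? And how far does each number shift from the geometry's own level?

One convention first: what follows is electronic energy at B3LYP-D3(BJ)/def2-SVP in the gas phase, with each barrier counted from the complex of the two partners, wherever nothing else is named. For the optimised structures, the calculation arrives at a barrier that comes to 13.5 kcal/mol above the complex of the two partners, in electronic energy at B3LYP-D3(BJ)/def2-SVP in the gas phase. Now the other levels. The first single point leaves the dispersion term out. There you read a barrier that comes to 12.6 kcal/mol above the complex of the two partners, in electronic energy at B3LYP/def2-SVP//B3LYP-D3(BJ)/def2-SVP in the gas phase. Put the dispersion term back and change the basis set, and you find a barrier that comes to 12.7 kcal/mol above the complex of the two partners, in electronic energy at B3LYP-D3(BJ)/6-31G(d)//B3LYP-D3(BJ)/def2-SVP in the gas phase. Last comes another functional on another basis set, which shows a barrier that comes to 18.0 kcal/mol above the complex of the two partners, in electronic energy at ωB97X-D/def2-TZVP//B3LYP-D3(BJ)/def2-SVP in the gas phase.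

What about the energy between the two ends of the path? For the optimised structures you have a reaction energy of -43.5 kcal/mol between the minima at the two ends of the path, in electronic energy at B3LYP-D3(BJ)/def2-SVP in the gas phase. The first single point shows a reaction energy of -45.1 kcal/mol between the minima at the two ends of the path, in electronic energy at B3LYP/def2-SVP//B3LYP-D3(BJ)/def2-SVP in the gas phase. The second comes to a reaction energy of -44.3 kcal/mol between the minima at the two ends of the path, in electronic energy at B3LYP-D3(BJ)/6-31G(d)//B3LYP-D3(BJ)/def2-SVP in the gas phase. The third brings a reaction energy of -44.4 kcal/mol between the minima at the two ends of the path, in electronic energy at ωB97X-D/def2-TZVP//B3LYP-D3(BJ)/def2-SVP in the gas phase.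

Now set each barrier beside the geometry's own level. What does the dispersion term do? At B3LYP-D3(BJ)/def2-SVP, in electronic energy, the D3(BJ) dispersion term moves the barrier, counted from the complex of the two partners, by 0.9 kcal/mol: the two values count as about the same. And the change of basis set? In electronic energy in the gas phase, the change from B3LYP-D3(BJ)/def2-SVP to B3LYP-D3(BJ)/6-31G(d)//B3LYP-D3(BJ)/def2-SVP moves the barrier, counted from the complex of the two partners, by 0.8 kcal/mol: the two values count as about the same. And the last of the three levels? In electronic energy in the gas phase, the change from B3LYP-D3(BJ)/def2-SVP to ωB97X-D/def2-TZVP//B3LYP-D3(BJ)/def2-SVP raises the barrier, counted from the complex of the two partners, by 4.5 kcal/mol.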